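How far along its path does the saddle point of this ring closure lie, and where does that stand among steps of its class?

The bond to be made in `COC(=O)[C:5](/[CH:8]=[N:9]/C[Si](C)(C)C)=[N+:7]=[N-:1]>>COC(=O)[c:5]1[cH:8][n:9](C[Si](C)(C)C)[n:1][n:7]1` is N9-N1, and no bond has to be broken outright. The step drawn here, read from left to right, is a ring closure of an alpha-diazoimine to a 1,2,3-triazole.

Let us walk along the reactant one atom at a time. C5 is the carbon of the diazo group. It carries the chain of N7 and N1, with a formal plus charge on N7 and a formal minus charge on N1, which is the end of that chain. C5 also carries the methyl ester group, joined through its carbonyl carbon, and the other oxygen of that ester bears the methyl group. A single bond links C5 to C8. C8 bears one hydrogen and is joined by a double bond to N9, the imine nitrogen. N9 carries a methylene carbon, and that carbon bears the silicon atom, which has three methyl groups of its own. The silicon is thus one atom away from N9.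

Now read the chain from end to end: N1, N7, C5, C8, N9. Its two ends are N1 and N9, and these are the atoms that meet. When N9-N1 forms, the chain closes into a ring of five atoms.

Turn to the product. Its triazole ring runs C5, C8, N9, N1, N7 and back to C5. Write that ring with its double bonds placed, and C8-C5 rises to a double bond while N9-C8 and C5-N7 each drop to a single bond. N7-N1 stays in the ring as the link between the two nitrogens of the old diazo group. The formal charges of the reactant are gone, for the product is drawn with none.

The groups stay on their atoms. The methyl ester group sits on C5, the hydrogen on C8, and the trimethylsilylmethyl group on N9. That puts the trimethylsilylmethyl group on one end of the new bond, while N1, at the other end, carries no group at all, in the reactant or in the product. N7, next to N1, carries none either.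

How far a bond has come means the share that it has made of its change in Wiberg bond order between the path's two ends; energies are electronic, at B3LYP-D3(BJ)/def2-SVP, in the gas phase, counted from the minimum at the reactant end of the path. 6.8 kcal/mol is the barrier, -18.5 kcal/mol the reaction energy. The saddle point in numbers: N9-N1 2.28 Å (bond order 0.30). At the saddle point the forming bond has come 21% of its way; its class, 54 steps computed alike, has a median of 20%, with eight of ten from 16% to 23%: this step lies inside that span. Cut in two at their median reaction energy, -22.4 kcal/mol, these steps part so: the more downhill half has its saddle points at a median of 19%, the other half at 21%: in this class the bonds have come less far at the saddle points of the more downhill steps; this step is of the less downhill half. Three classes, computed alike and ordered by their median reaction energies, each with that median and, behind it, the median of how far the bonds have come at its saddle points: 67 steps of the kind an allylboration of an aldehyde: -36.4 kcal/mol, 38%; this step's own class, 54 steps: -22.4 kcal/mol, 20%; 128 steps of the kind a loss of dihydrogen from a five-membered ring (a 1,4-elimination across the ring): +10.1 kcal/mol, 47%. On a next step of this step's class allow for 4 points to either side of the class's median: eight of ten or more of its steps lie within that; less far the more downhill that next step is.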